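`[CH2:2]1[CH:5]([c:6]2nnc(-c3ccc(c(OC4CCCC4)c3)OC)o2)[CH2:7][CH2:4][NH:1][CH2:8]1`

We begin at the six-membered ring C2-C8-N1-C4-C7-C5, the part of this molecule that folds. On the board it looks like this: `[CH2:2]1[CH:5]([c:6]2nnc(-c3ccc(c(OC4CCCC4)c3)OC)o2)[CH2:7][CH2:4][NH:1][CH2:8]1`. Start and end share this one drawing, which gives us connections and leaves the shape open. No bond forms or breaks: this is a piperidine ring leaving its chair. Let us read the ring first. N1 is its only nitrogen, it carries H1, and it joins C8 and C4. Facing it across the ring stands C5, bonded to C2 and C7, and two carbon pairs, C2-C8 and C7-C4, link these ring positions. C5 carries the one heavy substituent on the ring, through the bond C5-C6. C6 belongs to a five-membered aromatic ring holding one oxygen and two adjacent nitrogens. The far carbon of that ring bears a benzene ring, which carries a methoxy group and, on the neighbouring position, a cyclopentyloxy group. We keep our eyes on the ring atoms, on H1 and on C6. The origin of the geometries and energies is OrbMol v2 (a neural network potential). Now we put our questions on the board. Do H1 and C6 begin axial or equatorial? What shape does the ring reach at the end of the step? Does N1 go flat on the way up? Does the ring pucker grow as it leaves the start? What is the barrier, and how much of it remains on the way back?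

H1 on N1 is axial and C6 on C5 is equatorial in the starting chair. The two minima are a chair and a twist-boat. The total of the bond angles around N1 reads 350° at the top of the barrier, against about 330° in the chair and about 335° in the twist-boat. The total pucker of the ring goes from 0.55 Å in the chair to 0.59 Å at the top of the barrier and to 0.80 Å in the twist-boat. The potential imitates ωB97M-V with def2-TZVPD. With the shapes on the board, we turn to the energies of the same points along the path. Values are gas-phase electronic energy, measured from the starting form. The path from the chair passes through a saddle point 11.3 kcal/mol above the start. The barrier rests on a single starting conformer. The step ends 5.3 kcal/mol above its start. The twist-boat then faces a return barrier of 6.0 kcal/mol. This is the first leg of a ring inversion; the way on to the other chair was not computed.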